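`c1ccc([NH2+:1][BH3-:3])cc1.C/[CH:9]=[N:6]/C>>c1ccc([NH:1][BH2:3])cc1.C[CH2:9][NH:6]C`

`Fc1ccccc1[NH2+:1][BH3-:3].C/[CH:9]=[N:6]/C>>Fc1ccccc1[NH:1][BH2:3].C[CH2:9][NH:6]C`

Taken from left to right as drawn, each of the two reactions is a transfer of two hydrogens from an amine borane to an imine.

The imine on the left-hand side is the same in both reactions, and so is the amine on the right-hand side, and the same four named hydrogen, boron, carbon and nitrogen bonds are made or lost in each. On the left-hand side of the phenyl member and of the 2-fluorophenyl member, the amine borane has N1 joined to B3, with a formal positive charge on N1 and a formal negative charge on B3; H1 stands on N1 and H3 on B3. The imine beside it has a double bond between C9 and N6. The right-hand side of each reaction holds two neutral molecules. Two bonds form, H1-N6 and H3-C9, and two break, H1-N1 and B3-H3. C9-N6 drops to a single bond. The one group that is changed is the aryl group on N1: a phenyl group in the phenyl member, a 2-fluorophenyl group in the 2-fluorophenyl member. On both sides this group stands directly on N1, an atom whose bonds change. Its fluorine stands on the ring carbon next to the one bonded to N1.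

The structures of reactants and products were optimised once, at B3LYP-D3(BJ)/def2-SVP, and their harmonic frequencies come from that level too; right-hand side less left-hand side, taken between the separate, relaxed molecules of the two sides: that is either member's reaction energy; lower means more negative or less positive, and a lower member is named only where the two differ by more than 1.0 kcal/mol; what is compared throughout is the reaction energy at B3LYP-D3(BJ)/def2-SVP in the gas phase; each free energy is that of ideal gases at 1 atm and 298.15 K. In electronic energy the reaction energy of the phenyl member is -30.6 kcal/mol and that of the 2-fluorophenyl member -31.5 kcal/mol; the two differ by 0.9 kcal/mol: too close to call. The reaction energies in free energy are -27.6 kcal/mol (the phenyl member) and -28.8 kcal/mol (the 2-fluorophenyl member): a difference of 1.2 kcal/mol, and the 2-fluorophenyl member lies lower. Run the 2-fluorophenyl member's reaction forwards and the phenyl member's backwards, on paper: the energy of that exchange is the 2-fluorophenyl member's reaction energy less the phenyl member's. Between electronic energy and free energy the shifts in reaction energy are +3.0 kcal/mol for the phenyl member, +2.7 kcal/mol for the 2-fluorophenyl member: the difference goes from -0.9 kcal/mol to -1.2 kcal/mol, a change of 0.3 kcal/mol. The count for this class covers 151 pairs built from 125 reactions: by size, reaction energies shift by 2.0 kcal/mol in the median and differences change by 0.4 kcal/mol; eight in ten differences change by no more than 0.8 kcal/mol; for the 95 pairs that can be ranked in electronic energy, the ranking in free energy is the same in 83, reversed in none and too close to call in 12; the pairs counted for the class include this pair. If a pair is a new one of this class, the difference in electronic energy serves as the estimate in free energy, to within 0.8 kcal/mol eight times out of ten; the lower member stays the lower in 83 of 95 pairs that can be ranked; one reaction energy alone shifts by 2.0 kcal/mol in the median, at least double the 0.4 kcal/mol of a difference; the counts compare one setting with the other and give no verdict on the harmonic treatment. In this pair the difference changes by 0.3 kcal/mol, within the rule's 0.8 kcal/mol; and a ranking is possible in free energy (the 2-fluorophenyl member lower) but not in electronic energy.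

How often such an estimate holds was counted on some computed cases of the class; for further cases it may hold less often.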